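Question: for the step `C=[CH:5][O:9][CH2:7][NH:4]CN>>[O:9]=[CH2:7].C=[CH:5][NH:4]CN`, which bonds change, how far has each come at the saddle point, and how high is the barrier?

The reactant `C=[CH:5][O:9][CH2:7][NH:4]CN` carries a vinyl group on O9, attached through C5. O9 is bonded to the methylene carbon C7, and C7 is bonded to N4, a secondary amine nitrogen that also bears an aminomethyl group. The products are `[O:9]=[CH2:7]` and `C=[CH:5][NH:4]CN`. Set side by side, the drawings show what has to change. N4-C5 forms. C5-O9 breaks and C7-N4 breaks. C7-O9 rises to a double bond. The four reacting atoms C5, O9, C7 and N4 form a ring of four atoms at the transition state, and the terminal vinyl carbon stands outside it.

The forecaster reasoned that the lone pair on N4 would have to attack the oxygen-bearing alkene carbon, which it thought to be an electron-rich site (probably mistakenly, since the oxygen of a vinyl ether enriches the terminal carbon) and a poor partner for a nucleophile. The forecaster argued that this mismatch and the poor orbital overlap in a four-membered array should make the barrier high. The forecaster expected both N4-C5 and C7-N4 to be long at the saddle point. The forecaster thought that the oxygen lone pair would build the carbonyl group early, so that C7-N4 should be further along than N4-C5. It reasoned that bonding of N4 to C5 would develop late and would remain weak until C5-O9 was largely gone.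

The energies are electronic energies at B3LYP-D3/TZVP in the gas phase, each side as the set optimised it, each molecule on its own: the energies and the saddle point come from the RGD1 data set, which assigned the saddle point to this reaction with a trained classifier and reports no path followed from it at a DFT level. Ours are the bond orders (Wiberg, IAO basis) and the IAO charges, at B3LYP-D3(BJ)/def2-SVP on the set's geometries.

The optimised saddle point has N4-C5 at 1.70 Å and C5-O9 at 1.75 Å and C7-N4 at 1.50 Å at the transition state. On the forming bond: the forecast of 2.10 Å for N4-C5 was 0.40 Å too long. The forecast of 2.05 Å for C7-N4 was 0.55 Å too long. How far has each bond come? In shares of the change in bond order, N4-C5 has made 57% of its change in bond order, C5-O9 has made 48% of its change in bond order, and C7-N4 has made 11% of its change in bond order. By these shares, the guess that N4-C5 would remain weak until C5-O9 was largely gone does not hold. The two breaking bonds can be set against each other: the bond order of C5-O9 at the transition state, 0.54, is smaller than that of C7-N4, 0.91. For the pair that meets at N4, the blind forecast that C7-N4 would be further along than N4-C5 at the transition state does not hold: at the transition state, N4-C5 is further along than C7-N4; by the shares of their change, 57% for N4-C5 and 11% for C7-N4. The carbonyl bond in the making shows a bond order of 1.07 for C7-O9. Over the whole ring, on average the three forming and breaking bonds stand at 39% of their change in bond order, and this is an early transition state.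

How high is the barrier? The calculation gives a barrier above the reactant that comes to 58.7 kcal/mol. As to the height, the blind forecast of 50.0 kcal/mol for the barrier was 8.7 kcal/mol too low. The two sides differ by a reaction energy that comes to 11.9 kcal/mol. For the back reaction of the two products there is a reverse barrier above the separate products that comes to 46.8 kcal/mol.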